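Two new bonds have to be made in `C/[N+:8]([CH2-:6])=[CH:3]/[C:2](C)=O.C[C:4](C)=[CH2:5]>>C[N:8]1[CH2:6][C:4](C)(C)[CH2:5][C@H:3]1[C:2](C)=O`: C3-C5 and C6-C4. The drawing shows no bond that breaks, and C5-C4 and N8-C3 each drop to a single bond. As drawn, from left to right, this step is a 1,3-dipolar cycloaddition of an azomethine ylide to an alkene.

One reactant, `[CH2-:6]/[N+:8](C)=[CH:3]\[C:2](C)=O`, carries a formal positive charge on N8 and a formal negative charge on the methylene carbon C6. N8 also bears a methyl group, and C3 bears the carbonyl carbon C2, which holds an oxygen and a further methyl group. The other reactant, `[CH2:5]=[C:4](C)C`, is an alkene with a terminal methylene carbon C5 and two methyl groups on C4. Joining C3 to C5 and C6 to C4 closes a ring of five atoms in the product, `C[C:2](=O)[C@@H:3]1[CH2:5][C:4](C)(C)[CH2:6][N:8]1C`: N8, C6, C4, C5 and C3. In that ring C4 keeps both methyl groups, N8 keeps its methyl group, C3 keeps the carbonyl group, and the formal charges are gone.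

The saddle point of this step, with the C2 carbonyl group s-cis to the reacting N8-C3 double bond, and the minima on both sides were optimised at B3LYP-D3(BJ)/def2-SVP in the gas phase. Two other levels, B3LYP-D3(BJ)/6-31G(d) and B3LYP/6-31G(d), are single points on those geometries. How high is the barrier of this one saddle point at each of the three levels, and what does each change of level do to it? What follows is electronic energy at B3LYP-D3(BJ)/def2-SVP in the gas phase, with each barrier counted from the separated molecules, wherever nothing else is named.

Start with the change of basis set alone. In electronic energy in the gas phase, the change from B3LYP-D3(BJ)/def2-SVP to B3LYP-D3(BJ)/6-31G(d)//B3LYP-D3(BJ)/def2-SVP moves the barrier, counted from the separated molecules, by 0.5 kcal/mol: the two values count as about the same. Now the second of the single-point levels. In electronic energy in the gas phase, the change from B3LYP-D3(BJ)/def2-SVP to B3LYP/6-31G(d)//B3LYP-D3(BJ)/def2-SVP raises the barrier, counted from the separated molecules, by 10.2 kcal/mol.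

And the barriers themselves, in the same order of levels? The saddle point has a barrier of 4.6 kcal/mol at B3LYP-D3(BJ)/def2-SVP in the gas phase, in electronic energy, above the separated molecules. The next entry is a barrier of 4.1 kcal/mol at B3LYP-D3(BJ)/6-31G(d)//B3LYP-D3(BJ)/def2-SVP in the gas phase, in electronic energy, above the separated molecules. The series closes with a barrier of 14.8 kcal/mol at B3LYP/6-31G(d)//B3LYP-D3(BJ)/def2-SVP in the gas phase, in electronic energy, above the separated molecules.

What separates the two sides of the step once the ring has closed? The calculation arrives at a -49.0 kcal/mol reaction energy at B3LYP-D3(BJ)/def2-SVP in the gas phase, in electronic energy, between the separate, relaxed molecules of the two sides. The next entry is a -51.0 kcal/mol reaction energy at B3LYP-D3(BJ)/6-31G(d)//B3LYP-D3(BJ)/def2-SVP in the gas phase, in electronic energy, between the separate, relaxed molecules of the two sides. The series closes with a -41.7 kcal/mol reaction energy at B3LYP/6-31G(d)//B3LYP-D3(BJ)/def2-SVP in the gas phase, in electronic energy, between the separate, relaxed molecules of the two sides.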